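The groups at the reacting atoms can be read from the reaction as drawn: `C/[N:5]=[N+:9](\C)[N-:4]C(=O)C(F)(F)F.CS[C:2]#[CH:1]>>CS[C:2]1=[CH:1][N:5](C)[N:9](C)[N:4]1C(=O)C(F)(F)F`. The step drawn here, read from left to right, is a 1,3-dipolar cycloaddition of an azimine to an alkyne.

The azimine is a chain of three nitrogens, N5, N9 and N4. N5, at one end, carries a methyl group and is double-bonded to N9. N9, the middle nitrogen, carries a second methyl group and the formal positive charge, and a single bond joins it to N4. N4, at the other end, carries the formal negative charge and a trifluoroacetyl group: its carbonyl carbon is attached directly to N4, and the three fluorines sit on the neighbouring carbon. The alkyne has a triple bond between C1 and C2. C1 bears a hydrogen, and C2 bears the sulfur of a methylthio group.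

The labels pair the ends of the two molecules. The methyl-bearing nitrogen N5 bonds to the hydrogen-bearing carbon C1, and the acyl-bearing nitrogen N4 bonds to the sulfur-bearing carbon C2. Two bonds form, N5-C1 and N4-C2. N5-N9 drops to a single bond, and C1-C2, a triple bond in the alkyne, is a double bond in the product. That product is a five-membered ring made of C1, C2, N4, N9 and N5, and all of its ring atoms are formally neutral as drawn. N5 now bears its methyl group, C1 and N9; N4 bears its trifluoroacetyl group, C2 and N9; C1 bears its hydrogen, and C2 its methylthio group.

Gas phase, electronic energies, barriers from the separated molecules; the geometries come from B3LYP-D3(BJ)/def2-SVP. Between B3LYP-D3(BJ)/def2-SVP and B3LYP-D3(BJ)/def2-TZVP this step's barrier moves by +5.5 kcal/mol: from 5.6 kcal/mol to 11.1 kcal/mol. Its class, 255 steps computed alike, has a median of +5.2 kcal/mol for that change, with eight of ten from +3.7 kcal/mol to +6.3 kcal/mol: this step lies inside that span. What to allow for on a next step of this class computed alike: 1.5 kcal/mol around the barrier at B3LYP-D3(BJ)/def2-SVP with the class's median added, as in eight of ten or more of these steps. Tried on this step: 10.8 kcal/mol expected, 11.1 kcal/mol found at B3LYP-D3(BJ)/def2-TZVP: off by 0.3 kcal/mol, inside the allowance.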